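In `C[CH2:6][OH:8].Fc1ccc(C[CH:1]=[O:9])cc1>>C[CH:6]=[O:8].Fc1ccc(C[CH2:1][OH:9])cc1` the bonds to make are H6-C1 and H8-O9, and the bonds to break are H6-C6 and O8-H8. The step drawn here, read from left to right, is an uncatalysed transfer of two hydrogens from an alcohol to a carbonyl group. The alcohol is ethanol, `C[CH2:6][OH:8]`, and the carbonyl compound is an aldehyde, `[O:9]=[CH:1]Cc1ccc(F)cc1`. In ethanol, C6 carries a methyl group, one further hydrogen, H6 and the oxygen O8, and O8 carries H8. In the aldehyde, C1 is double-bonded to O9 and carries one hydrogen and a methylene group. That methylene group links C1 to a benzene ring with a fluorine para to it. H6 leaves C6 and passes to C1, the carbonyl carbon. H8 leaves O8 and passes to O9. C6-O8 rises to a double bond. C1-O9 drops to a single bond. The products are acetaldehyde, `C[CH:6]=[O:8]`, and the alcohol `[OH:9][CH2:1]Cc1ccc(F)cc1`, in which C1 bears two hydrogens, the former H6 among them, and O9 bears the former H8. The level is B3LYP-D3(BJ)/def2-SVP throughout, and the kind of energy is electronic; nothing was optimised in a solvent model: the gas-phase geometries are kept, and the energy in such a model is computed on them as they are; a barrier is counted from the separated molecules. From the gas phase to a conductor-like polarizable continuum model of acetonitrile this step's barrier goes from 18.3 kcal/mol to 20.2 kcal/mol; that makes a shift of +1.9 kcal/mol. Looking at all 249 counted steps of this class, the median shift of the barrier is +2.4 kcal/mol; eight of ten lie between +1.7 kcal/mol and +3.0 kcal/mol; this step belongs to those counted and lies within that span. Should a further step of the class come up, add 2.4 kcal/mol to its barrier in the gas phase to estimate the one in the conductor-like model of acetonitrile, plus or minus 0.7 kcal/mol, the span's greatest distance from the median; the margin takes up the spread of the shift: how near a continuum model comes to a real solvent is another matter. On the present step 18.3 kcal/mol plus 2.4 kcal/mol comes out at 20.7 kcal/mol, and the calculation in the conductor-like model of acetonitrile has 20.2 kcal/mol; the gap, 0.5 kcal/mol, lies inside the margin; the barrier in the gas phase, left as it is, lies 1.9 kcal/mol from the value computed in the conductor-like model of acetonitrile. On the same geometries the more reliable ωB97M-V/def2-TZVP gives this step a gas-phase barrier of 26.7 kcal/mol.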